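What has to be made in `CC(=O)/[C:9](C)=[S+:6]/[O-:8].CC(=O)[C:7]#[CH:3]>>CC(=O)[C@:9]1(C)[S:6][O:8][CH:3]=[C:7]1C(C)=O`? Two new bonds, C9-C7 and O8-C3, and nothing drawn there breaks outright. The step drawn here, read from left to right, is a 1,3-dipolar cycloaddition of a sulfine (a thiocarbonyl oxide) to an alkyne. This sulfine has two forms, and this step starts from the one with the larger group on carbon across from the oxygen; its barrier and reaction energy count from that form alone.

Read the two sides against each other. C9 carries a double bond to S6 on the left, and C9-S6 drops to a single bond in the ring. C7-C3 is drawn triple in the alkyne and double in the ring. S6 bears a positive formal charge and O8 a negative one on the left; on the right both charges are gone. The ring on the right holds five atoms: C9, S6, O8, C3 and C7. C9 keeps its methyl and acetyl groups, and C7 keeps its acetyl group.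

That much comes from the drawing, and it says nothing of energy. What has to be known next? How high is the saddle point between the two sides, from which zero is that height counted, and what becomes of it when the method or the surroundings change?

First the terms: unless the sentence names something else, read every energy as electronic energy at ωB97M-V/def2-TZVP on geometries from B3LYP-D3(BJ)/def2-SVP in the gas phase and every barrier as measured from the separated molecules. For the saddle point of this step the calculation finds a barrier that comes to 18.2 kcal/mol above the separated molecules, in electronic energy at ωB97M-V/def2-TZVP//B3LYP-D3(BJ)/def2-SVP in the gas phase.

Is that count tied to the separated molecules alone? The two partners also meet in a complex, the minimum at the reactant end of the path, and from that minimum the same saddle point stands at a barrier that comes to 27.2 kcal/mol above the complex of the two partners, in electronic energy at ωB97M-V/def2-TZVP//B3LYP-D3(BJ)/def2-SVP in the gas phase. How far apart do the two zeros lie at the level of the geometries? Counted from the complex of the two partners the barrier in electronic energy at B3LYP-D3(BJ)/def2-SVP in the gas phase is 12.6 kcal/mol higher than counted from the separated molecules. Keep basis-set superposition in mind: with a double-zeta basis, partners that sit close use each other's basis functions, so the complex and the saddle point both come out a few kcal/mol too low relative to the separated molecules.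

A second question concerns the method. What becomes of the height if the structures stay and only the energy evaluation changes? One set of structures, the saddle point and the minima on both sides as optimised at B3LYP-D3(BJ)/def2-SVP, gives a barrier in electronic energy above the separated molecules in the gas phase of 5.4 kcal/mol at B3LYP-D3(BJ)/def2-SVP, 15.0 kcal/mol at B3LYP-D3(BJ)/def2-TZVP, 11.2 kcal/mol at ωB97X-D/def2-SVP and 18.2 kcal/mol at ωB97M-V/def2-TZVP. How big is each step against the reference? With B3LYP-D3(BJ)/def2-SVP as the reference, B3LYP-D3(BJ)/def2-TZVP//B3LYP-D3(BJ)/def2-SVP gives a barrier, counted from the separated molecules, that is 9.6 kcal/mol higher, in electronic energy in the gas phase, and with B3LYP-D3(BJ)/def2-SVP as the reference, ωB97X-D/def2-SVP//B3LYP-D3(BJ)/def2-SVP gives a barrier, counted from the separated molecules, that is 5.8 kcal/mol higher, in electronic energy in the gas phase.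

A sceptic also asks about the surroundings. The barrier, counted from the separated molecules, rises by 2.6 kcal/mol on the way from the gas phase into a conductor-like polarizable continuum model of toluene, at B3LYP-D3(BJ)/def2-SVP, in electronic energy, and the barrier, counted from the separated molecules, rises by 3.0 kcal/mol on the way from the gas phase into the SMD (solvation model based on density) continuum model of toluene, at B3LYP-D3(BJ)/def2-SVP, in electronic energy. The barrier, counted from the separated molecules, rises by 4.9 kcal/mol on the way from the gas phase into a conductor-like polarizable continuum model of acetonitrile, at B3LYP-D3(BJ)/def2-SVP, in electronic energy, and the barrier, counted from the separated molecules, rises by 4.7 kcal/mol on the way from the gas phase into the SMD (solvation model based on density) continuum model of acetonitrile, at B3LYP-D3(BJ)/def2-SVP, in electronic energy.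

Where does the step lead? The step has a -54.7 kcal/mol reaction energy between the minima at the two ends of the path, in electronic energy at B3LYP-D3(BJ)/def2-SVP in the gas phase. The calculation also finds a -47.7 kcal/mol reaction energy between the minima at the two ends of the path, in electronic energy at ωB97M-V/def2-TZVP//B3LYP-D3(BJ)/def2-SVP in the gas phase.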